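In `CC[S@:8](=O)CC(=O)OC.C[C:5](=[O:7])[O:3][OH:9]>>CC[S@:8](=O)(CC(=O)OC)=[O:9].C[C:5]([OH:7])=[O:3]`, the bonds to be made are S8-O9 and H9-O7, and the bonds to be broken are O9-H9 and O9-O3. As drawn, from left to right, this step is an oxidation of a sulfoxide to a sulfone by a peracid. The barrier is computed for the neutral sulfoxide and the neutral peracid in the gas phase, so it gives no rate, and this step alone does not show how a sulfoxide compares with its sulfide. The sulfoxide `CC[S@:8](=O)CC(=O)OC` has S8 as its sulfur, a stereocentre that bears an ethyl group, one doubly bonded oxygen and a methylene carbon; that methylene carbon links S8 to a methyl ester group. In the peracid `C[C:5](=[O:7])[O:3][OH:9]`, C5 bears a methyl group, a double bond to O7 and a single bond to O3; O3 is joined to O9, and O9 ends the chain with H9. O9, the peroxide oxygen that is not bonded to C5, goes to S8, and H9 goes from O9 to O7, the carbonyl oxygen of the same molecule. Within the acid fragment, C5-O7 drops to a single bond and O3-C5 rises to a double bond. S8 in the sulfone `CC[S:8](=O)(=[O:9])CC(=O)OC` now bears O9 as a new doubly bonded oxygen, and the carboxylic acid `C[C:5](=[O:3])[OH:7]` has the former H9 on O7 and O3 as its carbonyl oxygen. The two barriers told here count from the separated molecules; in this class two molecules meet at the saddle point; all at B3LYP-D3(BJ)/def2-SVP, geometries and harmonic frequencies too, as ideal gases at 298.15 K and 1 atm each. A Gibbs free energy of activation adds to the electronic barrier the changes in zero-point energy, thermal enthalpy and, times minus the temperature, entropy. For this step the calculation gives 6.7 kcal/mol in electronic energy and 17.6 kcal/mol in free energy: its correction is +10.9 kcal/mol. Two molecules become one unit at the saddle point, so free motion turns into vibration: the entropy term alone comes to +10.8 kcal/mol. Four in five of 53 counted steps of the class show a correction from +10.4 kcal/mol to +11.7 kcal/mol, median +11.0 kcal/mol; this step's correction lies inside that range. Adding 11.0 kcal/mol to the electronic barrier of each of these steps gave the one in free energy to within 0.7 kcal/mol in at least four cases in five: the margin to keep. Tried on this step: 6.7 kcal/mol and 11.0 kcal/mol add up to 17.7 kcal/mol; the calculation gives 17.6 kcal/mol: 0.1 kcal/mol off, inside the margin.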